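Which bonds have to be made and broken in `C[C:2](F)=[C:6]=O.C1[CH:5]=[CH:1]1>>C[C@@:2]1(F)[C:6](=O)[C@H:5]2C[C@@H:1]12`? The step drawn here, read from left to right, is a [2+2] cycloaddition of a ketene with an alkene to a cyclobutanone. You make two new bonds, C2-C1 and C6-C5. Does any bond vanish outright? No: C2-C6 drops to a single bond, and C5-C1 drops to a single bond. What do you have on the left? One molecule is `C[C:2](F)=[C:6]=O`, the ketene: C2 carries a methyl group and a fluorine atom, and C6 carries the carbonyl oxygen. The other is `[CH:1]1=[CH:5]C1`, the alkene, a three-membered ring closed by a methylene carbon. And on the right? You have one molecule, `C[C@@:2]1(F)[C:6](=O)[C@H:5]2C[C@H:1]21`, the cyclobutanone, with its four-membered ring fused to a three-membered ring. Which atoms make up the new ring? They are C2, C6, C5 and C1, in that order, and the edge shared with the three-membered ring is C5-C1. What does the drawing add at the reacting atoms? C2, C5 and C1 are stereocentres, each with its configuration drawn. The class is one in which two molecules become one; a reaction energy here is the product side's energy less the reactant side's, taken between the separate, relaxed molecules of the two sides; everything here is at B3LYP-D3(BJ)/def2-SVP in the gas phase, the geometries and harmonic frequencies too; each species counts as an ideal gas at 1 atm, 298.15 K. This step's reaction energy: -67.2 kcal/mol in electronic energy, -49.5 kcal/mol in free energy; the correction is +17.7 kcal/mol. The entropy term alone comes to +14.3 kcal/mol: the product is one molecule where two moved and turned freely, and that motion is now vibration; the remaining +3.4 kcal/mol of the correction comes from zero-point energy and thermal enthalpy. Whatever the class, over 22,021 computed steps in which two molecules become one, the largest with 28 non-hydrogen atoms, around a median of +18.1 kcal/mol, four in five of the corrections lie from +16.1 kcal/mol to +19.7 kcal/mol; so a step of no known class is estimated by its electronic reaction energy plus 18.1 kcal/mol, with 2.0 kcal/mol as the margin. That margin comes from the classes counted, most of them cycloadditions, and does not hold for every class: many steps that join two molecules add only about 15 kcal/mol. Counting this class alone, 85 steps give a median correction of +17.1 kcal/mol, four in five between +16.0 kcal/mol and +18.3 kcal/mol; the step told here stands inside that range. For a further step of the class: add 17.1 kcal/mol to its electronic reaction energy to obtain the one in free energy; margin 1.2 kcal/mol, as far as that range reaches from the median; what the margin covers is the correction's spread, not the error of a reaction energy. On this step, by the count of molecules alone, -67.2 kcal/mol plus 18.1 kcal/mol gives -49.1 kcal/mol, 0.4 kcal/mol from the computed -49.5 kcal/mol: inside the count's margin of 2.0 kcal/mol. With the class known, -67.2 kcal/mol plus 17.1 kcal/mol comes to -50.1 kcal/mol, which leaves 0.6 kcal/mol to the computed -49.5 kcal/mol, inside the class's margin of 1.2 kcal/mol; the nearer estimate is the coarser one.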